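What can be read off before any number is known? In the ring `O=c1o[cH:1][c:5](C(F)(F)F)[cH:3][cH:8]1` the trifluoromethyl group stands on C5, which lies between C1 and C3. C1 also carries the ring oxygen, and C8 stands beside the carbonyl carbon. The alkyne `CO[C:6]#[CH:4]` carries a methoxy group on C6 and a hydrogen on C4. The second member has a tert-butyl group on that same carbon, in `CC(C)(C)[C:6]#[CH:4]`, and the ring is the same. Written out for the methoxy member, the reaction is `O=c1o[cH:1][c:5](C(F)(F)F)[cH:3][cH:8]1.CO[C:6]#[CH:4]>>CO[C:6]1=[CH:4][C@H:8]2C(=O)O[C@@H:1]1[C:5](C(F)(F)F)=[CH:3]2`. Two bonds form, C8-C4 and C1-C6. The group that varies sits on an atom that gains a bond, and C1, the other end of that bond, stands next to the carbon with the trifluoromethyl group.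

What should that one change do? The forecaster reasoned that the lactone and the trifluoromethyl group would leave the ring electron-poor. It reasoned that a methoxy lone pair would push density into the triple bond, and that a tert-butyl group would be only a weak donor. It also expected the tert-butyl group on C6 to meet the trifluoromethyl group at a price that a methoxy group would not pay. The forecaster concluded that the methoxy member would have the lower barrier, and it guessed a definite width for the gap.

What follows is electronic energy at ωB97M-V/def2-TZVP on geometries from B3LYP-D3(BJ)/def2-SVP in the gas phase wherever nothing else is named, with each barrier counted from the separated molecules. On the direction, the blind forecast that the methoxy member would have the lower barrier holds: the barrier in electronic energy above the separated molecules at ωB97M-V/def2-TZVP//B3LYP-D3(BJ)/def2-SVP in the gas phase for the tert-butyl member, 22.6 kcal/mol, is higher than that for the methoxy member, 21.3 kcal/mol. How wide is the gap? The barrier in electronic energy above the separated molecules at ωB97M-V/def2-TZVP//B3LYP-D3(BJ)/def2-SVP in the gas phase of the methoxy member lies 1.3 kcal/mol below that of the tert-butyl member. The blind forecast of 5.0 kcal/mol for the gap by which the methoxy member would lie below the other, both barriers taken in electronic energy above the separated molecules at ωB97M-V/def2-TZVP//B3LYP-D3(BJ)/def2-SVP in the gas phase, came out 3.7 kcal/mol too large. A sceptic also wants a second set of energies, and there the barrier in electronic energy above the separated molecules at B3LYP-D3(BJ)/def2-SVP in the gas phase for the tert-butyl member, 17.6 kcal/mol, and that for the methoxy member, 17.2 kcal/mol, are about the same.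

What do the two transition states look like? Two terms need fixing before that can be answered: by bond order is meant the Wiberg bond order in the IAO basis, by charge the IAO charge, at B3LYP-D3(BJ)/def2-SVP. The transition state is early in both members. That leaves the individual bonds to check. The varied group stands on C6. The bond to ask about next is C1-C6, and C1-C6 at the transition state of the methoxy member, 2.13 Å, is shorter than that bond at the transition state of the tert-butyl member, 2.25 Å. Then comes C8-C4, at the other alkyne carbon, where C8-C4 at the transition state of the tert-butyl member, 2.25 Å, is shorter than that bond at the transition state of the methoxy member, 2.36 Å. What happens when the two lengths are set side by side inside each member? C1-C6 at the transition state of the methoxy member, 2.13 Å, is shorter than C8-C4, 2.36 Å. C8-C4 at the transition state of the tert-butyl member, 2.25 Å, and C1-C6, 2.25 Å, are about the same, and at the transition state of the tert-butyl member, C1-C6 and C8-C4 are about equally far along.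

Where does the step end? The reaction energy in electronic energy between the separate, relaxed molecules of the two sides at ωB97M-V/def2-TZVP//B3LYP-D3(BJ)/def2-SVP in the gas phase for the methoxy member, -50.7 kcal/mol, is lower than that for the tert-butyl member, -41.4 kcal/mol.

Lengths and end points still say nothing about where the electrons sit, so the atoms need checking one at a time. At C6, which carries the varied group, the charge on C6 at the transition state of the methoxy member, 0.14 e, is more positive than that at the transition state of the tert-butyl member, -0.04 e. At C4, its neighbour in the alkyne, the charge on C4 at the transition state of the tert-butyl member, -0.21 e, is more positive than that at the transition state of the methoxy member, -0.29 e. On the ring side, the two members are about the same in the charge on C8 and the charge on C1, all at the transition state. Does the charge on C4 go along with the barrier in this pair?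

In this pair the lower barrier in electronic energy above the separated molecules at ωB97M-V/def2-TZVP//B3LYP-D3(BJ)/def2-SVP in the gas phase goes with the more negative charge on C4 at the transition state.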